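`C[C:2](=[CH2:7])[C:5](F)=[CH2:4].C[CH:9]=[O:1]`

Look at the drawings before you think about any energy. The diene is the same in both reactions, `[CH2:7]=[C:2](C)[C:5](=[CH2:4])F`: it has a methyl group on C2, a fluorine on C5, and two methylene ends, C4 and C7. Its partner is an aldehyde, with the carbonyl carbon C9 and the carbonyl oxygen O1. The methyl member uses `C[CH:9]=[O:1]`, with a methyl group on C9, and the methoxycarbonyl member uses `COC(=O)[CH:9]=[O:1]`, with a methoxycarbonyl group on C9.

Where does the change sit? It sits directly on C9, an atom that gains a bond. Draw the product and you see that C4-C9 and C7-O1 form, C5-C2 rises to a double bond, and C4-C5, C2-C7 and C9-O1 each drop to a single bond. At the transition state the reacting atoms form a ring of six atoms, exo in both members.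

What should you expect from the structures alone? The forecaster reasoned that the reaction should hang on how electron-poor the carbonyl partner is. It expected the methyl group on C9 to act as a donor and to leave that carbon a poor acceptor. It expected the ester group on C9 to conjugate with the carbonyl and to lower its empty orbital strongly. C4 should then attack C9 much more easily. The forecaster expected the methoxycarbonyl member to have the lower barrier, and it guessed the size of the gap as well.

What follows is electronic energy at ωB97M-V/def2-TZVP on geometries from B3LYP-D3(BJ)/def2-SVP in the gas phase wherever nothing else is named, with each barrier counted from the separated molecules. The blind forecast that the methoxycarbonyl member would have the lower barrier holds: the barrier in electronic energy above the separated molecules at ωB97M-V/def2-TZVP//B3LYP-D3(BJ)/def2-SVP in the gas phase for the methoxycarbonyl member, 18.6 kcal/mol, is lower than that for the methyl member, 27.4 kcal/mol. As for the size of the gap, the blind forecast of 7.0 kcal/mol for the gap by which the methoxycarbonyl member would lie below the other, both barriers taken in electronic energy above the separated molecules at ωB97M-V/def2-TZVP//B3LYP-D3(BJ)/def2-SVP in the gas phase, came out 1.8 kcal/mol too small, which counts as a hit. Read from one member to the other in the calculation, the barrier in electronic energy above the separated molecules at ωB97M-V/def2-TZVP//B3LYP-D3(BJ)/def2-SVP in the gas phase of the methoxycarbonyl member lies 8.8 kcal/mol below that of the methyl member.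

Now go to the two transition states. The bond orders are of Wiberg's kind, in the IAO basis and the charges are IAO charges, at B3LYP-D3(BJ)/def2-SVP. The group stands on C9. The bonds to ask about are C4-C9 and then C7-O1, the two that form. The calculation finds that the two members are about the same in the share of its change in bond order that C4-C9 has made, the share of its change in bond order that C7-O1 has made, the charge on C4 and the charge on C7, all at the transition state. What about the carbonyl atoms themselves? At C9, where the group sits, the charge on C9 at the transition state of the methyl member, 0.17 e, is more positive than that at the transition state of the methoxycarbonyl member, 0.11 e. And at the other carbonyl atom? There the charge on O1 at the transition state of the methyl member, -0.46 e, is more negative than that at the transition state of the methoxycarbonyl member, -0.42 e.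

Where on the path does each transition state sit? Computed for the pair, the transition state is central in both members. And where does the step end? Here the reaction energy in electronic energy between the separate, relaxed molecules of the two sides at ωB97M-V/def2-TZVP//B3LYP-D3(BJ)/def2-SVP in the gas phase for the methyl member, -27.7 kcal/mol, is higher than that for the methoxycarbonyl member, -32.6 kcal/mol.

Last, take the barriers at the level of the geometries themselves: the barrier in electronic energy above the separated molecules at B3LYP-D3(BJ)/def2-SVP in the gas phase for the methoxycarbonyl member, 12.4 kcal/mol, is lower than that for the methyl member, 21.7 kcal/mol.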